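Which of the four computed cycloaddition paths of the diene `C/C=C/C=C/OC` and the aldehyde `O=CCF` has the smallest barrier, and how do their transition states differ?

With labels, the diene is `CO/[CH:6]=[CH:4]/[CH:1]=[CH:5]/C`: the methoxy group sits on the terminal carbon C6, the methyl group sits on the other terminal carbon C5, and the inner carbons C4 and C1 carry one hydrogen each. With labels, the aldehyde is `FC[CH:9]=[O:2]`: the fluoromethyl group sits on the carbonyl carbon C9, and O2 has no substituent.

The carbonyl bond can add across the ends of the diene in two ways. On paths 1 and 2, C5-C9 and C6-O2 form, and O2 ends up on the carbon that bears the methoxy group. On paths 4 and 3, C6-C9 and C5-O2 form, and O2 ends up on the carbon that bears the methyl group. On every path, C9-O2, C4-C6 and C5-C1 drop to single bonds, and C1-C4 rises to a double bond. The products, each with a ring of six atoms, are `CO[C@@H]1C=C[C@H](C)[C@H](CF)O1` from path 1, `CO[C@@H]1C=C[C@H](C)[C@@H](CF)O1` from path 2, `CO[C@@H]1C=C[C@H](C)O[C@H]1CF` from path 4 and `CO[C@H]1C=C[C@@H](C)O[C@H]1CF` from path 3. Each pair holds one endo and one exo transition state: paths 1 and 3 are endo, paths 2 and 4 are exo.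

The forecaster reasoned that the methoxy group on C6 would push electron density through the diene to C5. C5 would then be the most nucleophilic carbon, and C6 would take on cationic character as the bonds develop. The forecaster reasoned that C9 would be the electrophilic end of the carbonyl group and that O2 would be its nucleophilic end. The forecaster expected that paths 1 and 2 would have the matched pairing. The forecaster expected that paths 3 and 4 would run against the polarisation of both partners and would lie well above paths 1 and 2. The forecaster reasoned that the endo arrangement would bring repulsion and that the exo path would lie slightly lower in each pair.

The setting, unless another is named: electronic energy, ωB97M-V/def2-TZVP//B3LYP-D3(BJ)/def2-SVP, the gas phase, with a barrier measured from the separated molecules. The blind forecast that the barriers would rise in the order path 2, path 1, path 4 and path 3 does not hold: in rising order of the barrier in electronic energy above the separated molecules at ωB97M-V/def2-TZVP//B3LYP-D3(BJ)/def2-SVP in the gas phase: path 1, 15.8 kcal/mol; path 2, 19.9 kcal/mol; path 3, 23.3 kcal/mol; path 4, 25.8 kcal/mol.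

Now the transition states. Charges are IAO charges and bond orders are Wiberg bond orders in the IAO basis, at B3LYP-D3(BJ)/def2-SVP. In all four, the reacting atoms form a ring of six atoms. Path 1, endo, shows lengths of 1.99 Å for C5-C9 and 2.14 Å for C6-O2 at the transition state of path 1, and at the transition state of path 1, C5-C9 is further along than C6-O2. The transition state of path 1 is early. Path 2, exo, comes with lengths of 2.04 Å for C5-C9 and 2.09 Å for C6-O2 at the transition state of path 2, and at the transition state of path 2, C6-O2 is less advanced than C5-C9. The transition state of path 2 is early. Path 4, exo, has lengths of 2.08 Å for C6-C9 and 1.98 Å for C5-O2 at the transition state of path 4. The transition state of path 4 is central. Path 3, endo, has lengths of 2.02 Å for C6-C9 and 1.96 Å for C5-O2 at the transition state of path 3. The transition state of path 3 is central.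

Now the verdict. Path 1 is favoured over path 2, of the paths computed. In the calculation, the barrier in electronic energy above the separated molecules at ωB97M-V/def2-TZVP//B3LYP-D3(BJ)/def2-SVP in the gas phase of path 1 lies 4.1 kcal/mol below that of path 2. Across the two pairings of atoms, the barrier in electronic energy above the separated molecules at ωB97M-V/def2-TZVP//B3LYP-D3(BJ)/def2-SVP in the gas phase of path 3 lies 7.5 kcal/mol above that of path 1. In the same comparison, the barrier in electronic energy above the separated molecules at ωB97M-V/def2-TZVP//B3LYP-D3(BJ)/def2-SVP in the gas phase of path 4 lies 10.0 kcal/mol above that of path 1.

Now the reaction energies. In rising order of the reaction energy in electronic energy between the separate, relaxed molecules of the two sides at ωB97M-V/def2-TZVP//B3LYP-D3(BJ)/def2-SVP in the gas phase: path 2, -31.9 kcal/mol; path 1, -30.7 kcal/mol; path 3, -25.6 kcal/mol, and path 4, -25.6 kcal/mol, about the same. Does the reaction energy go along with the barrier here?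

Among the four paths, in four of the five pairs that differ in both, the lower barrier in electronic energy above the separated molecules at ωB97M-V/def2-TZVP//B3LYP-D3(BJ)/def2-SVP in the gas phase goes with the lower reaction energy between the separate, relaxed molecules of the two sides, in the other one with the higher; in one further pair the barrier differs though the reaction energy does not.

Next come the charges on O2. Paths 1 and 2 show a charge of -0.52 e on O2 at the transition state of path 1 and a charge of -0.50 e on O2 at the transition state of path 2. Paths 4 and 3 show a charge of -0.44 e on O2 at the transition state of path 4 and a charge of -0.46 e on O2 at the transition state of path 3. Does the charge on O2 go along with the barrier here?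

Among the four paths, in every pair that differs in both, the lower barrier in electronic energy above the separated molecules at ωB97M-V/def2-TZVP//B3LYP-D3(BJ)/def2-SVP in the gas phase goes with the more negative charge on O2 at the transition state; in two further pairs the barrier differs though that charge does not.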